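`C[N+:1](=[CH2:6])[CH2-:4].COCC[C:7]#[CH:9]`

Ring of five atoms first: C4, N1 and C6 come from one partner, C7 and C9 from the other. The methoxymethyl member as drawn: `C[N+:1](=[CH2:6])[CH2-:4].COCC[C:7]#[CH:9]>>COCC[C:7]1=[CH:9][CH2:6][N:1](C)[CH2:4]1`. Reading the drawing, C6-C9 and C4-C7 are the two bonds that form, and the new ring closes through them. C6-N1 drops to a single bond. C7 and C9 start out joined by a triple bond and stand joined by a double bond in the product `COCC[C:7]1=[CH:9][CH2:6][N:1](C)[CH2:4]1`. In the partner `[CH2:6]=[N+:1]([CH2-:4])C`, N1 carries the formal plus and C4 the formal minus; the product carries neither charge.

That partner is the same in all seven members, and what varies is the alkyne. In every alkyne, C9 bears a hydrogen and C7 bears a methylene group. The varied group hangs on that methylene, so it sits one carbon away from C7 and stays outside the ring that closes.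

Sorting by the atom bonded to that methylene gives two groups. Oxygen: the ethoxy member `C#CCOCC` and the methoxycarbonyloxy member `C#CCOC(=O)OC`. Carbon: the other five. Among those, the 3-furyl member `C#CCc1ccoc1` and the oxazol-2-yl member `C#CCc1ncco1` each bring a ring of five atoms. The difluoromethyl member `C#CCC(F)F` and the trifluoromethyl member `C#CCC(F)(F)F` bring two and three fluorines on that carbon. In the methoxymethyl member `C#CCCOC`, the same carbon carries a methoxy group.

Open questions: how high are the barriers, how far along are the new bonds at the saddle point, and what else varies from member to member?

Convention from here on: the setting, unless another is named: electronic energy, ωB97M-V/def2-TZVP//B3LYP-D3(BJ)/def2-SVP, the gas phase, with a barrier measured from the separated molecules. Barriers next. The highest barrier in electronic energy above the separated molecules at ωB97M-V/def2-TZVP//B3LYP-D3(BJ)/def2-SVP in the gas phase in the series is 0.4 kcal/mol, for the methoxymethyl member. Against that, the lowest barrier in electronic energy above the separated molecules at ωB97M-V/def2-TZVP//B3LYP-D3(BJ)/def2-SVP in the gas phase in the series is -3.7 kcal/mol, for the methoxycarbonyloxy member. Pairing up the others, the barrier in electronic energy above the separated molecules at ωB97M-V/def2-TZVP//B3LYP-D3(BJ)/def2-SVP in the gas phase for the oxazol-2-yl member, -2.4 kcal/mol, and that for the trifluoromethyl member, -1.6 kcal/mol, are about the same. Next pair: the barrier in electronic energy above the separated molecules at ωB97M-V/def2-TZVP//B3LYP-D3(BJ)/def2-SVP in the gas phase for the 3-furyl member, -1.2 kcal/mol, and that for the difluoromethyl member, -1.1 kcal/mol, are about the same. That leaves one more member, with a barrier of -1.0 kcal/mol in electronic energy above the separated molecules at ωB97M-V/def2-TZVP//B3LYP-D3(BJ)/def2-SVP in the gas phase for the ethoxy member. Across the seven there is a range of 4.1 kcal/mol between the lowest and the highest value of the barrier in electronic energy above the separated molecules at ωB97M-V/def2-TZVP//B3LYP-D3(BJ)/def2-SVP in the gas phase in the series.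

How far have C6-C9 and C4-C7 come at the transition state? By bond order is meant the Wiberg bond order in the IAO basis, at B3LYP-D3(BJ)/def2-SVP. The transition state is early in all seven members. Two samples: the two forming bonds have made 15% of their change in bond order on average at the transition state of the methoxycarbonyloxy member, while the two forming bonds have made 17% of their change in bond order on average at the transition state of the methoxymethyl member. And between the two new bonds, at the transition state of the methoxycarbonyloxy member, C6-C9 and C4-C7 are about equally far along.

Now the reaction energies, group by group. For the two oxygen-bonded members the calculation has a reaction energy for the ethoxy member of -89.0 kcal/mol in electronic energy between the separate, relaxed molecules of the two sides at ωB97M-V/def2-TZVP//B3LYP-D3(BJ)/def2-SVP in the gas phase and a reaction energy for the methoxycarbonyloxy member of -90.0 kcal/mol in electronic energy between the separate, relaxed molecules of the two sides at ωB97M-V/def2-TZVP//B3LYP-D3(BJ)/def2-SVP in the gas phase. The two ring-bearing members come with a reaction energy for the 3-furyl member of -88.4 kcal/mol in electronic energy between the separate, relaxed molecules of the two sides at ωB97M-V/def2-TZVP//B3LYP-D3(BJ)/def2-SVP in the gas phase and a reaction energy for the oxazol-2-yl member of -89.2 kcal/mol in electronic energy between the separate, relaxed molecules of the two sides at ωB97M-V/def2-TZVP//B3LYP-D3(BJ)/def2-SVP in the gas phase. The fluorine-bearing pair has a reaction energy for the difluoromethyl member of -88.0 kcal/mol in electronic energy between the separate, relaxed molecules of the two sides at ωB97M-V/def2-TZVP//B3LYP-D3(BJ)/def2-SVP in the gas phase and a reaction energy for the trifluoromethyl member of -89.3 kcal/mol in electronic energy between the separate, relaxed molecules of the two sides at ωB97M-V/def2-TZVP//B3LYP-D3(BJ)/def2-SVP in the gas phase. Remaining is a reaction energy for the methoxymethyl member of -85.5 kcal/mol in electronic energy between the separate, relaxed molecules of the two sides at ωB97M-V/def2-TZVP//B3LYP-D3(BJ)/def2-SVP in the gas phase.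

Does the reaction energy go along with the barrier here?

Among the seven members, in every pair that differs in both, the lower barrier in electronic energy above the separated molecules at ωB97M-V/def2-TZVP//B3LYP-D3(BJ)/def2-SVP in the gas phase goes with the lower reaction energy between the separate, relaxed molecules of the two sides; in five further pairs the barrier differs though the reaction energy does not.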